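The step at issue, `N#CC[N:2]=[N+:5]=[N-:3].N#C[CH:1]=[CH2:6]>>N#CC[N:2]1[N:5]=[N:3][CH2:6][C@H:1]1C#N`, requires that two bonds be made, N2-C1 and N3-C6, and that two drawn double bonds, N2-N5 and C1-C6, drop to single bonds. N5-N3 is drawn as a double bond on both sides of the arrow. Nothing is drawn as breaking outright: every pair of atoms joined in the azide `N#CCN=[N+]=[N-]` and in the alkene `C=CC#N` remains joined in the product `N#CCN1N=NC[C@H]1C#N`.

Reading the azide along its chain, N2 carries a methylene group with a cyano group on it, N5 is the middle nitrogen with a formal positive charge, and N3 is the terminal nitrogen with a formal negative charge. In the alkene, C1 carries the second cyano group and one hydrogen, and C6 is the methylene end. The drawn product links C1 to N2, the substituted end of the azide, and C6 to N3, its unsubstituted end. The product ring runs N2, N5, N3, C6, C1 and back to N2, and both formal charges of the azide are absent from it. N2 then has three neighbours: the methylene carbon, N5 and C1. C1 is a stereocentre in the drawing, with hydrogen, the cyano group, N2 and C6 around it, and the product is drawn as one configuration. Neither cyano group appears among the bonds that change.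

Both new bonds belong to the same step, and at the saddle point the reacting atoms form a ring of five atoms, N2, N5, N3, C6 and C1. The drawings establish connectivity and formal charge alone. The height of the saddle point is a question for the calculation.

Energies are electronic, at B3LYP-D3(BJ)/def2-SVP; the barrier is counted from the complex of the two partners; each number in a solvent rests on single points at the gas-phase geometries and is set against the gas phase; 0.5 kcal/mol or less counts as about the same. For this step the calculation arrives at a barrier of 21.2 kcal/mol in the gas phase. In acetonitrile the conductor-like model lowers the barrier by 2.2 kcal/mol and SMD lowers it by 3.1 kcal/mol. In toluene the conductor-like model lowers the barrier by 1.1 kcal/mol and SMD lowers it by 1.8 kcal/mol. Of the two solvents in the conductor-like model, acetonitrile gives the lower barrier, by 1.1 kcal/mol. The charges are IAO charges. The labelled atoms are the azide nitrogens N2, N5 and N3 and the alkene carbons C1 and C6, and at them N2-C1 and N3-C6 form and N2-N5 and C1-C6 drop to single bonds. The labelled atoms bear 0.26 e less charge, whatever its sign, at the transition state than at the reactant end of the path. Of every 100 steps computed alike whose labelled atoms bear over 0.10 e less charge, signs aside, at the transition state, acetonitrile in the conductor-like model lowers the barrier in 31, leaves it about the same in 36 and raises it in 33: this step is one of the 31 with the lower barrier; in SMD acetonitrile lowers this step's barrier.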